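What has to happen to the bonds in `O=[C:1](O)[O:5]N[C:6](=O)[NH2:8]>>O=[C:1](O)[NH2:8].O=[C:6]1N[O:5]1`, and how far does the barrier of this step depend on the kind of calculation behind it?

The bonds to make are C1-N8 and C6-O5, and the bonds to break are C1-O5 and C6-N8. In this step a carbon-nitrogen bond forms, a carbon-oxygen bond forms, a carbon-nitrogen bond breaks and a carbon-oxygen bond breaks; the steps of its class, steps that start from one molecule, taken from two public data sets and computed anew, all share this pattern of bonds between the same elements. For the class it counts which bonds change and which of them share an atom, nothing else in the molecule; no member has more than 10 non-hydrogen atoms.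

Start with the single molecule on the left. C1 is a carbonyl carbon that bears a hydroxyl group and O5. O5 is singly bonded to a nitrogen carrying one hydrogen, and that nitrogen is joined to C6. C6 is another carbonyl carbon, and its remaining neighbour is N8, an amino nitrogen with two hydrogens. The reactant therefore has a urea unit around C6 and a carbonic acid unit around C1, linked through the nitrogen-oxygen bond. At the saddle point the reacting atoms C1, O5, C6 and N8 form a ring of four atoms. Two molecules come out of the step. One is carbamic acid, `[NH2:8][C:1](=O)O`, in which C1 now bears N8 where O5 stood. The other is `O=[C:6]1N[O:5]1`, and what is new in it is a three-membered ring made of C6, O5 and the nitrogen that linked them in the reactant. C6 now bears O5 where N8 stood.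

Geometries from B3LYP-D3(BJ)/def2-SVP; on them electronic energies in the gas phase, barriers from the minimum at the reactant end of the path. At M06-2X/def2-TZVP this step's barrier is 72.0 kcal/mol, at ωB97M-V/def2-TZVP 69.4 kcal/mol: a move by -2.6 kcal/mol. Eight of ten of the 107 steps of its class computed alike show a move between -3.6 kcal/mol and -0.8 kcal/mol, with a median of -2.1 kcal/mol: this step lies inside that span. A next step of this class computed alike: its barrier at M06-2X/def2-TZVP plus the class's median, give or take 1.5 kcal/mol, is what to expect at ωB97M-V/def2-TZVP: it held in eight of ten or more of these steps. Taken as it is, this step's barrier at M06-2X/def2-TZVP misses the one at ωB97M-V/def2-TZVP by 2.6 kcal/mol; adding the median gives 69.9 kcal/mol and leaves 0.5 kcal/mol: within the allowance. The 107 steps counted include this step.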